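`C[C:10](CO)=[CH2:3].CC(C)[C:2](=[O:9])[O:8][OH:5]>>C[C@:10]1(CO)[CH2:3][O:5]1.CC(C)[C:2]([OH:9])=[O:8]`

`C[C:10](CO)=[CH2:3].N#Cc1cccc([C:2](=[O:9])[O:8][OH:5])c1>>C[C@@:10]1(CO)[CH2:3][O:5]1.N#Cc1cccc([C:2]([OH:9])=[O:8])c1`

As drawn, from left to right, either reaction is an epoxidation of an alkene by a peracid (the Prilezhaev reaction).

One group differs: C2 of the peracid carries an isopropyl group in the isopropyl member and a 3-cyanophenyl group in the 3-cyanophenyl member. In that aryl group the cyano group stands meta to the ring carbon bonded to C2. Both members share the alkene, `[CH2:3]=[C:10](C)CO`. Its C3 is a bare methylene end, double-bonded to C10, and C10 carries a methyl group and a hydroxymethyl group. In each peracid, C2 is a carbonyl carbon, double-bonded to O9 and single-bonded to O8; O8 is joined to O5, and O5 carries H5.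

The same bonds change in both members. C3-O5 and C10-O5 form, which closes a three-membered ring of C3, C10 and O5, and C3-C10 drops to a single bond. O5-O8 breaks and O5-H5 breaks. H5-O9 forms. O8-C2 rises to a double bond, and C2-O9 drops to a single bond.

The changed group therefore sits on C2, an atom that keeps its three neighbours as drawn. C2 is directly bonded to O8 and O9, and each of those two oxygens has a bond that breaks or forms. The products are the epoxide, with the methyl and hydroxymethyl groups on C10, and the carboxylic acid that keeps the varied group on C2.

Both media use one set of geometries, optimised in the gas phase; a barrier means, for both members, the height above the separated molecules; at 1.0 kcal/mol or less a gap counts as too close to call; the numbers compared are electronic energies at B3LYP-D3(BJ)/def2-SVP.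

In the gas phase one finds a barrier of 6.6 kcal/mol for the isopropyl member and of 4.7 kcal/mol for the 3-cyanophenyl member; the 3-cyanophenyl member's is the lower by 1.9 kcal/mol.

In a conductor-like polarizable continuum model of toluene the barrier is 6.8 kcal/mol for the isopropyl member and 5.2 kcal/mol for the 3-cyanophenyl member; the gap is 1.6 kcal/mol, and the lower barrier is the 3-cyanophenyl member's.

From the gas phase to the conductor-like model of toluene the isopropyl member's barrier moves by +0.2 kcal/mol and the 3-cyanophenyl member's by +0.5 kcal/mol; the gap, the 3-cyanophenyl member's barrier less the isopropyl member's, goes from -1.9 kcal/mol to -1.6 kcal/mol: a move of 0.3 kcal/mol.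

Among 549 counted pairs that 402 reactions of the class form, 0.8 kcal/mol is the median size of a barrier's move and 0.3 kcal/mol that of a gap's; eight of ten gaps move by 0.7 kcal/mol or less; where the gap is called in the gas phase, in 388 pairs, the order holds in the conductor-like model of toluene in 357, turns in none and is too close to call in 31; this pair is one of those counted.

As for a further pair of this class, the gap in the conductor-like model of toluene is usually found within 0.7 kcal/mol of the gap in the gas phase; the barriers themselves move at least twice as far: 0.8 kcal/mol in the median against 0.3 kcal/mol; these numbers are on the change of medium alone, not on how true the continuum model is.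

With 0.3 kcal/mol, the move of this pair's gap lies within the allowance of 0.7 kcal/mol; the order of the two holds, with the 3-cyanophenyl member the lower in the gas phase as in the conductor-like model of toluene.

How often such an estimate holds was counted on some computed cases of the class; for further cases it may hold less often.

With the geometries unchanged, a better level, ωB97M-V/def2-TZVP, gives gas-phase barriers of 20.1 kcal/mol for the isopropyl member and 17.0 kcal/mol for the 3-cyanophenyl member.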